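Student: How does this step run, if we start from the structures alone: `C=[C:7](/[N:9]=[CH:4]\C)[C:8](=O)[NH2:3]>>C=[C:7]=[N:9][CH2:4]C.O=[C:8]=[NH:3]`?

Tutor: Let us read the groups off the drawing. C8 is a carbonyl carbon, and it bears the oxygen and the amide nitrogen N3. H3 sits on N3. C8 is joined to C7, and C7 also carries a methylene end and the nitrogen N9. N9 is double-bonded to C4, which holds a methyl group and one hydrogen. With H3 passing between N3 and C4, the reacting atoms form a ring of six atoms at the transition state.

Which bonds must change? Compare the two sides of the drawing. C4-H3 forms, while N3-H3 breaks and C8-C7 breaks. C8-N3 rises to a double bond and C7-N9 rises to a double bond, and C4-N9 drops to a single bond. C8 leaves with N3 and the oxygen as `N=C=O`, and C7, N9 and C4 stay in `C=C=NCC`.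

What would one expect from that alone? The forecaster reasoned that all these changes belong to one pericyclic reorganization. It expected a single concerted transition state and a path in one stage. The forecaster reasoned that the step should be uphill, since a carbon-carbon bond would be lost and a cumulene would be built. The transition state should then lie late, with the hydrogen largely transferred and C8-C7 stretched. The forecaster assumed that the hydrogen would run ahead of the heavy atoms, so C4-H3 should form before C8-C7 has broken. The forecaster judged that the strong carbon-carbon bond and the cumulene would set the height of the barrier, and it guessed a figure for it.

Now let us walk along the path itself. The level is B3LYP-D3(BJ)/def2-SVP in the gas phase and the energies are given in electronic energy, unless something else is named; a barrier is counted from the minimum at the reactant end of the path. Charges are IAO charges and bond orders are Wiberg bond orders in the IAO basis.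

Follow the three bonds that carry the action: C4-H3, N3-H3 and C8-C7. On the way up there is one stop worth making. 26% into the stretch of the path in which the bonds change, the electronic energy at B3LYP-D3(BJ)/def2-SVP in the gas phase stands at 42.9 kcal/mol above the minimum at the reactant end of the path; C4-H3 is 1.78 Å long (bond order 0.07), N3-H3 is 1.03 Å long (0.83), C8-C7 is 1.95 Å long (0.65).

Now look for the top of the climb. Where does the transition state lie on this stretch? The transition state comes at 58% of the stretch of the path in which the bonds change. On the place of the saddle point, the blind forecast that the transition state would be late does not hold: judged by how far the bond changes have come, the transition state is central.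

How high is that saddle point? The calculation gives a barrier of 68.6 kcal/mol in electronic energy above the minimum at the reactant end of the path at B3LYP-D3(BJ)/def2-SVP in the gas phase. Beside it stands a barrier of 76.2 kcal/mol in electronic energy above the minimum at the reactant end of the path at ωB97M-V/def2-TZVP//B3LYP-D3(BJ)/def2-SVP in the gas phase. The blind forecast of 42.0 kcal/mol for the barrier in electronic energy above the minimum at the reactant end of the path at B3LYP-D3(BJ)/def2-SVP in the gas phase came out 26.6 kcal/mol too low.

Do the bonds change together or one after the other? Take the carbon-carbon bond on its own: C8-C7 is half changed at 44% of the stretch of the path in which the bonds change. For the two bonds to H3, N3-H3 is half changed at 58% of that stretch and C4-H3 is half changed at 59% of that stretch. Now set the three side by side at the saddle point. At the transition state, C4-H3 is less advanced than C8-C7, and N3-H3 and C4-H3 are about equally far along at the transition state. C8-C7 is further along than N3-H3 at the transition state. Turning to the sequence, the blind forecast that C4-H3 would change before C8-C7 along the path has the numbers leaning against it: they put C8-C7 ahead, though not by enough on every measure for a firm call. The forecast that the path would run in one stage holds: the path runs in one stage.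

Past the saddle point, one stop remains. Look again at C4-H3, N3-H3 and C8-C7, and at the energy beside them. 96% into the stretch of the path in which the bonds change, the electronic energy at B3LYP-D3(BJ)/def2-SVP in the gas phase stands at 44.4 kcal/mol above the minimum at the reactant end of the path; C4-H3 is 1.10 Å long (bond order 0.86), N3-H3 is 1.84 Å long (0.05), C8-C7 is 2.48 Å long (0.04). At 96% of that stretch the path is not yet at its end: the energy there lies 20.4 kcal/mol above the minimum at the product end of the path. The step carries a 24.0 kcal/mol reaction energy in electronic energy between the minima at the two ends of the path at B3LYP-D3(BJ)/def2-SVP in the gas phase.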